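I begin with what the forecaster had in front of it. It saw the structures, the bonds that change, the level, the medium and what was asked. It saw no number of the calculation: no energy, no length, no bond order, no charge. I start from the same place, with the step as drawn: `C[S@:1]([CH2:7][CH3:9])=[N:5]C(=O)OC(F)F>>[CH2:9]=[CH2:7].C[S:1][NH:5]C(=O)OC(F)F`.

I read the left side atom by atom. S1 carries a methyl group and an ethyl group. The ethyl group is C7 and C9, with C7 attached to sulfur. H9 sits on C9. S1 is double-bonded to N5. N5 carries a carbonyl carbon, and the ester oxygen on that carbon leads to a difluoromethyl group. On the right side, C9 and C7 have left as a small alkene. Sulfur and nitrogen remain joined, now by a single bond as drawn, and the former H9 sits on N5.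

As drawn, from left to right, this step is a syn elimination of a sulfilimine over five centres, the nitrogen taking the beta hydrogen, giving an alkene and a sulfenamide.

I fix the bookkeeping now. H9-N5 forms. H9-C9 and C7-S1 break. C9-C7 rises to a double bond.

Now the forecaster's reasoning, starting with the barrier. The forecaster reasoned that the carbonyl and the difluoromethyl ester group pull electron density away from N5. That should lower its basicity and make the hydrogen abstraction harder. The forecaster reasoned that N5 should still serve as an internal base because the sulfur-nitrogen bond is highly polarized. The forecaster thought the sulfenamide would be a reasonably good leaving group. The forecaster reasoned that C9 has no activation, and it expected no conjugation in the new alkene. Reaching the eclipsed syn arrangement should also cost some free energy. The forecaster concluded that this balance would fix the barrier.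

The forecaster expected C7-S1 and H9-C9 to be stretched beyond their normal lengths at the transition state. The forecaster judged both breaking bonds to be advanced by a like amount, and it concluded that the transition state would be central.

Now I turn to the calculation. I take one thing at a time: lengths, then bond orders, then charges, then energies.

I start with the carbon that gives up its hydrogen. The optimised reactant has H9-C9 at 1.10 Å at the reactant end of the path. The saddle structure has H9-C9 at 1.29 Å at the transition state. The forecast of 1.35 Å for H9-C9 proved 0.06 Å too long, which counts as a hit.

Next comes the sulfur side. The reactant structure holds C7-S1 at 1.83 Å at the reactant end of the path. The computed saddle structure holds C7-S1 at 2.38 Å at the transition state. The forecast of 2.35 Å for C7-S1 proved 0.03 Å too short, which counts as a hit.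

Now the new bond to nitrogen. The calculation has H9-N5 at 1.02 Å at the product end of the path. The same pair of atoms stands with H9-N5 at 1.42 Å at the transition state. One torsion completes the geometry. The four atoms in question define an angle H9-C9-C7-S1 of -5° at the transition state.

How far has each bond come? Bond orders are Wiberg bond orders in the IAO basis and charges are IAO charges, at B3LYP-D3(BJ)/def2-SVP. The saddle structure carries a bond order of 0.35 for H9-N5 at the transition state, a bond order of 0.54 for H9-C9 and a bond order of 0.47 for C7-S1. The carbon pair that ends up doubly bonded has a bond order of 1.36 for C9-C7. The bond order of H9-C9 at the transition state, 0.54, is larger than that of C7-S1, 0.47.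

I convert those orders into progress, bond by bond. H9-N5 has made 40% of its change in bond order at the transition state. H9-C9 has made 44% of its change in bond order. C7-S1 has made 51% of its change in bond order. The three forming and breaking bonds have made 45% of their change in bond order on average. The blind forecast that the transition state would be central holds: the saddle point is central.

Now I look at the moving hydrogen. At the transition state, H9-C9 and H9-N5 are about equally far along. Along the path H9-C9 and H9-N5 change together. Along the path the bonds change in one stage.

Charges come next, each atom at both points. Sulfur starts as S1 with a charge of 0.89 e at the reactant end of the path and appears next as S1 with a charge of 0.55 e at the transition state. Nitrogen starts as N5 with a charge of -0.69 e at the reactant end of the path and appears next as N5 with a charge of -0.54 e at the transition state. The carbon leaving sulfur starts as C7 with a charge of -0.33 e at the reactant end of the path and appears next as C7 with a charge of -0.21 e at the transition state.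

That leaves the energies. The setting, unless another is named: free energy (low modes after Grimme, 1 atm), ωB97M-V/def2-TZVP//B3LYP-D3(BJ)/def2-SVP, the gas phase, with a barrier measured from the reactant at its lowest located minimum. For the overall step, the calculation has a reaction energy of -12.0 kcal/mol at ωB97M-V/def2-TZVP//B3LYP-D3(BJ)/def2-SVP in the gas phase, in free energy (low modes after Grimme, 1 atm), between the separate, relaxed molecules of the two sides.

Now the surrounding medium. Going from the gas phase to the SMD (solvation model based on density) continuum model of toluene at B3LYP-D3(BJ)/def2-SVP, in electronic energy, raises the barrier, counted from the reactant at its lowest located minimum, by 1.9 kcal/mol. Going from the gas phase to the SMD (solvation model based on density) continuum model of acetonitrile at B3LYP-D3(BJ)/def2-SVP, in electronic energy, raises the barrier, counted from the reactant at its lowest located minimum, by 4.3 kcal/mol.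

The barrier itself is the last question. One set of structures, the saddle point and the minima on both sides as optimised at B3LYP-D3(BJ)/def2-SVP, gives a barrier in free energy (low modes after Grimme, 1 atm) above the reactant at its lowest located minimum in the gas phase of 19.6 kcal/mol at B3LYP-D3(BJ)/def2-SVP, 22.9 kcal/mol at B3LYP/6-31G(d), 22.5 kcal/mol at B3LYP-D3(BJ)/6-31G(d), 25.9 kcal/mol at M06-2X/6-311+G(d,p) and 30.4 kcal/mol at ωB97M-V/def2-TZVP. The blind forecast of 29.0 kcal/mol for the barrier in free energy (low modes after Grimme, 1 atm) above the reactant at its lowest located minimum at ωB97M-V/def2-TZVP//B3LYP-D3(BJ)/def2-SVP in the gas phase proved 1.4 kcal/mol too low, which counts as a hit.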